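`COC[C@H:5]1[CH:7]=[CH:3][CH2:2][N:6]=[N:1]1`

Two bonds have to break: C5-N1 and C2-N6. No bond forms between atoms that were apart. The remaining changes are changes of order. C5-C7 rises to a double bond. C3-C2 rises to a double bond. C7-C3 drops to a single bond. N6-N1 rises to a triple bond.

I check that against the drawing. The reactant `COC[C@H:5]1[CH:7]=[CH:3][CH2:2][N:6]=[N:1]1` is a six-membered ring with two adjacent nitrogens. C5 carries the methoxymethyl group. Cut both carbon-nitrogen bonds and the ring falls into two pieces: the open diene `C=C/C=C\COC` and `N#N`. The whole reaction, with its labels, is `COC[C@H:5]1[CH:7]=[CH:3][CH2:2][N:6]=[N:1]1>>COC/[CH:5]=[CH:7]\[CH:3]=[CH2:2].[N:6]#[N:1]`. All of this happens in one saddle point, and I treat it as one step.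

Now the structures. The saddle point and the minima on both sides were optimised at B3LYP-D3(BJ)/def2-SVP. Every other level here is a single point on those geometries. I have two questions. How high is the saddle point at each level? What reaction energy goes with it at each level?

I start at home. What follows is electronic energy at B3LYP-D3(BJ)/def2-SVP in the gas phase wherever nothing else is named, with each barrier counted from the reactant at its lowest located minimum. For this step the calculation finds a barrier in electronic energy above the reactant at its lowest located minimum at B3LYP-D3(BJ)/def2-SVP in the gas phase that comes to 15.6 kcal/mol. The reaction carries a -30.0 kcal/mol reaction energy in electronic energy between the separate, relaxed molecules of the two sides at B3LYP-D3(BJ)/def2-SVP in the gas phase.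

That settles the starting level. I move on to the single points and take them one by one, keeping the structures untouched.

Now M06-2X/6-31G(d). Here the step has a barrier in electronic energy above the reactant at its lowest located minimum at M06-2X/6-31G(d)//B3LYP-D3(BJ)/def2-SVP in the gas phase that comes to 19.2 kcal/mol. Beside it stands a -29.1 kcal/mol reaction energy in electronic energy between the separate, relaxed molecules of the two sides at M06-2X/6-31G(d)//B3LYP-D3(BJ)/def2-SVP in the gas phase. How far is that barrier from the one I started with? Going from B3LYP-D3(BJ)/def2-SVP to M06-2X/6-31G(d)//B3LYP-D3(BJ)/def2-SVP, in electronic energy in the gas phase, raises the barrier, counted from the reactant at its lowest located minimum, by 3.6 kcal/mol.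

One level remains. The step now shows a barrier in electronic energy above the reactant at its lowest located minimum at ωB97X-D/def2-TZVP//B3LYP-D3(BJ)/def2-SVP in the gas phase that comes to 19.6 kcal/mol. With it comes a -34.3 kcal/mol reaction energy in electronic energy between the separate, relaxed molecules of the two sides at ωB97X-D/def2-TZVP//B3LYP-D3(BJ)/def2-SVP in the gas phase. And the distance from my starting barrier? Going from B3LYP-D3(BJ)/def2-SVP to ωB97X-D/def2-TZVP//B3LYP-D3(BJ)/def2-SVP, in electronic energy in the gas phase, raises the barrier, counted from the reactant at its lowest located minimum, by 4.0 kcal/mol.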